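How can one and the same saddle point have several different barriers?

Take one step and work through it slowly, starting from the drawing: `Fc1ccccc1[C:1]#[N+:4][S-:8].C[Se][CH:5]=[CH2:6]>>C[Se][C@H:5]1[C:1](c2ccccc2F)=[N:4][S:8][CH2:6]1`. On the left, C1 carries a fluorophenyl ring, with the fluorine on the ring carbon next to the point of attachment. C1 is triply bonded to N4, which bears a formal positive charge, and N4 is bonded to S8, which bears a formal negative charge. In the second molecule, C5 carries a methylseleno group and one hydrogen, and C6 is the bare methylene end. On the right, C1-C5 and S8-C6 are new bonds. C5-C6 drops to a single bond, and C1-N4 stands as a double bond. The product is a five-membered ring with sulfur and nitrogen as neighbours.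

As drawn, from left to right, this step is a 1,3-dipolar cycloaddition of a nitrile sulfide to an alkene.

Now the open questions. How high does the saddle point stand? From which zero is that height counted? Does the height stay put when the method changes on fixed structures, and when a solvent surrounds them?

A first height needs a convention: energies are given in electronic energy at ωB97M-V/def2-TZVP//B3LYP-D3(BJ)/def2-SVP in the gas phase, unless something else is named, and a barrier is counted from the separated molecules. For the two molecules apart, the calculation has a barrier in electronic energy above the separated molecules at ωB97M-V/def2-TZVP//B3LYP-D3(BJ)/def2-SVP in the gas phase that comes to 9.4 kcal/mol.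

Those two molecules also meet in a complex, and that complex is a second starting point. From this second zero, the same saddle point stands at a barrier in electronic energy above the complex of the two partners at ωB97M-V/def2-TZVP//B3LYP-D3(BJ)/def2-SVP in the gas phase that comes to 17.1 kcal/mol. The gap between the two zeros has a figure of its own. Counted from the complex of the two partners the barrier in electronic energy at B3LYP-D3(BJ)/def2-SVP in the gas phase is 9.8 kcal/mol higher than counted from the separated molecules. The depth of the complex is no sharp number here: in a double-zeta basis close partners borrow each other's basis functions, and that lowers both the complex and the transition state by a few kcal/mol against the separated molecules.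

Now keep one zero and keep the structures, and change only the method. With the saddle point and the minima on both sides kept as optimised at B3LYP-D3(BJ)/def2-SVP, the barrier in electronic energy above the separated molecules in the gas phase comes to 4.8 kcal/mol at B3LYP-D3(BJ)/def2-SVP, 4.8 kcal/mol at PBE0-D3(BJ)/def2-SVP, 12.6 kcal/mol at ωB97X-D/def2-TZVP and 9.4 kcal/mol at ωB97M-V/def2-TZVP. Step by step, in electronic energy in the gas phase, the change from B3LYP-D3(BJ)/def2-SVP to PBE0-D3(BJ)/def2-SVP//B3LYP-D3(BJ)/def2-SVP moves the barrier, counted from the separated molecules, by 0.0 kcal/mol, which counts as about the same. On the same structures, in electronic energy in the gas phase, the change from B3LYP-D3(BJ)/def2-SVP to ωB97X-D/def2-TZVP//B3LYP-D3(BJ)/def2-SVP raises the barrier, counted from the separated molecules, by 7.8 kcal/mol.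

Last comes the surrounding medium, with two solvents and two continuum models for each. With the first solvent, going from the gas phase to a conductor-like polarizable continuum model of toluene at B3LYP-D3(BJ)/def2-SVP, in electronic energy, raises the barrier, counted from the separated molecules, by 1.6 kcal/mol. With its second model, going from the gas phase to the SMD (solvation model based on density) continuum model of toluene at B3LYP-D3(BJ)/def2-SVP, in electronic energy, raises the barrier, counted from the separated molecules, by 2.4 kcal/mol. For the other solvent, going from the gas phase to a conductor-like polarizable continuum model of acetonitrile at B3LYP-D3(BJ)/def2-SVP, in electronic energy, raises the barrier, counted from the separated molecules, by 3.1 kcal/mol. Its second model gives this account: going from the gas phase to the SMD (solvation model based on density) continuum model of acetonitrile at B3LYP-D3(BJ)/def2-SVP, in electronic energy, raises the barrier, counted from the separated molecules, by 3.2 kcal/mol.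

Where does the step lead once the ring has closed? The path shows a -46.0 kcal/mol reaction energy in electronic energy between the minima at the two ends of the path at ωB97M-V/def2-TZVP//B3LYP-D3(BJ)/def2-SVP in the gas phase. The step carries a -37.2 kcal/mol reaction energy in electronic energy between the minima at the two ends of the path at B3LYP-D3(BJ)/def2-SVP in the gas phase.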